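Begin with what the drawings alone show. The first partner, `C/[N+:4]([CH2-:9])=[CH:7]\C#N`, has a positively charged nitrogen N4 bearing a methyl group. On one side of N4 stands C9, a methylene end drawn with a negative charge. On the other side stands C7, drawn with a double bond to N4 and carrying a cyano group. The second partner, `CO[CH:3]=[CH2:2]`, is an alkene. Its carbon C3 carries a methoxy group and its carbon C2 is an unsubstituted methylene end.

The product is `CO[C@H:3]1[C@@H:7](C#N)[N:4](C)[CH2:9][CH2:2]1`. It is a five-membered ring that holds one nitrogen, and in it the methoxy group and the cyano group sit on neighbouring ring carbons. Comparing the two sides of the equation tells which bonds are made. C7-C3 forms, joining the cyano-bearing carbon to the methoxy-bearing carbon. C9-C2 forms, joining the two methylene ends. C3-C2 drops to a single bond, and so does N4-C7. The computed transition state has the endo shape.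

A drawing says nothing about distances or energies, so several things remain open. How far apart are the carbon pairs where the bond changes set in? Where along the path does the transition state lie? How high is it? Do the bonds change in one stage or in several?

None of these can be answered until the conventions are fixed. For the energies, the level is B3LYP-D3(BJ)/def2-SVP in the gas phase and the energies are given in electronic energy, unless something else is named; a barrier is counted from the complex of the two partners. For the bonding, the bond orders are of Wiberg's kind, in the IAO basis.

Now to the reactant end of the path, where the things to look at are the two carbon-carbon gaps and the price paid so far. In the calculation, at 3% of the stretch of the path in which the bonds change the electronic energy at B3LYP-D3(BJ)/def2-SVP in the gas phase is 2.6 kcal/mol above the complex of the two partners, with C7-C3 at 2.89 Å (bond order 0.05), C9-C2 at 2.77 Å (0.06).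

The next thing a sceptic needs is the location of the summit. On that, the transition state comes at 38% of the stretch of the path in which the bonds change. A position on the path is one measure, and the state of the bonds is another; judged by how far the bond changes have come, the transition state is early.

How high is that summit? The geometry's own method yields an 8.1 kcal/mol barrier in electronic energy above the complex of the two partners at B3LYP-D3(BJ)/def2-SVP in the gas phase. One method alone is thin evidence for a height, and a second energy on the same geometry comes to a 9.9 kcal/mol barrier in electronic energy above the complex of the two partners at ωB97M-V/def2-TZVP//B3LYP-D3(BJ)/def2-SVP in the gas phase.

What of the number of stages? Here along the path the bonds change in one stage. Each new bond also has its own midpoint. For the bond between the substituted carbons, C7-C3 is half changed at 58% of the stretch of the path in which the bonds change. For the bond between the methylene ends, C9-C2 is half changed at 46% of that stretch.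

What remains is the product side of the summit. There the same two gaps and their bond orders are worth reading again, next to the energy. Beyond the transition state, at 76% of the stretch of the path in which the bonds change the electronic energy at B3LYP-D3(BJ)/def2-SVP in the gas phase is 14.9 kcal/mol below the complex of the two partners, with C7-C3 at 2.14 Å (bond order 0.64), C9-C2 at 1.67 Å (0.91).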